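`[Pd+:6]<-1(<-[P:3](CC[P:2]1(c1ccccc1)c1ccccc1)(c1ccccc1)c1ccccc1)[CH2:1][CH2:5]c1c(cc(OC)c(C(N[C@H]2CCN3[C@@H](CCC[C@@H]3C2)C)=O)c1)N`

A: Next to Pd6 sit P2 and P3, each carrying phenyl rings, and the chain carbon C1. Here is the step: `[Pd+:6]<-1(<-[P:3](CC[P:2]1(c1ccccc1)c1ccccc1)(c1ccccc1)c1ccccc1)[CH2:1][CH2:5]c1c(cc(OC)c(C(N[C@H]2CCN3[C@@H](CCC[C@@H]3C2)C)=O)c1)N>>[PdH+:6]<-1<-2(<-[CH:5](c3c(N)cc(c(c3)C(=O)N[C@@H]3C[C@H]4CCC[C@@H](C)N4CC3)OC)=[CH2:1]2)<-[P:3](c2ccccc2)(CC[P:2]1(c1ccccc1)c1ccccc1)c1ccccc1`
B: What holds P2 and P3 together?
A: The ligands of Pd6 at the start include bis(diphenylphosphino)ethane.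
B: Where do the shapes and energies come from?
A: The source of both geometries and energies is OrbMol v2 (a neural network potential).
B: What hangs on the chain?
A: C1 is bonded to C5, and C5 carries H5 and an aryl ring with an amino group, a methoxy group and an amide. The amide nitrogen leads to a pair of fused saturated rings sharing a nitrogen, with a methyl group on a ring carbon.
B: What about the overall charge?
A: The complex is a singly charged cation, taken without a counterion.
B: What kind of step is this?
A: The step is the loss of a beta hydrogen from a cationic palladium alkyl to the metal.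
B: Which bonds change?
A: As drawn, Pd6-H5 forms, and C5-H5 breaks; C5 joins Pd6 as part of the bound alkene.
B: Is any contact hidden at the start?
A: The drawing leaves it out, but at the start H5 and C5 are already held by Pd6, an agostic contact.
B: What lies opposite what on the metal?
A: On Pd6, C1 lies opposite P3 at the start and the former H5 opposite P2 at the end, and no rearranged form was computed.
B: How far has H5 left C5?
A: In the reactant form C5-H5 is 1.19 Å, at the saddle point 1.69 Å.
B: Has H5 reached the metal by then?
A: Pd6-H5 runs from 1.59 Å at the saddle point to 1.58 Å in the product form.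
B: What does C5 do on the metal?
A: Pd6-C5 is 2.33 Å in the reactant form and 2.30 Å at the saddle point.
B: And C1?
A: In the reactant form Pd6-C1 is 2.03 Å, at the saddle point 2.14 Å, in the product form 2.30 Å.
B: What about the C1-C5 bond?
A: C1-C5 reads 1.41 Å in the transition state, against 1.50 Å in the reactant form and 1.37 Å in the product form.
B: How do the phosphorus atoms respond?
A: Pd6-P3 is 2.35 Å in the reactant form, 2.29 Å at the saddle and 2.23 Å in the product form. In the reactant form Pd6-P2 is 2.25 Å, at the transition state 2.33 Å, in the product form 2.35 Å.
B: How were the energies obtained?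
A: OrbMol v2 aims to copy ωB97M-V/def2-TZVPD, and a small network trained at this level on similar steps corrected the electronic energies.
B: What is missing from them?
A: Electronic energies contain no zero-point energy, while a hydrogen moves in this step.
B: Where does the count begin?
A: Barriers start from the starting form, as gas-phase electronic energy. The path crosses a saddle point 4.6 kcal/mol above the start. The path was followed from a single starting conformer.
B: Where does it end?
A: The second minimum sits 1.0 kcal/mol above the first.
B: What about the rest of the cycle?
A: Just this one step of the cycle was calculated.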